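The bonds at issue in `c1c(-c2c([c:2]c(n(C(C)C)c2=O)CC(C)C)OC[CH:4]=[CH2:1])cccc1>>CC(n1c(c(c2OC[CH:4][CH2:1][c:2]2c1CC(C)C)-c1ccccc1)=O)C` are C1-C2 and C1-C4. C1-C2 forms, and no drawn bond breaks; C1-C4 becomes single. As drawn, the step is a six-membered ring closure by an aryl radical on an allyl group. In the reactant the unpaired electron is drawn on C2, a carbon of the pyridone ring, and in the product it is drawn on C4. C2 has two ring neighbours: one carries the isobutyl group, the other the oxygen of the allyl ether. That oxygen is tied through a methylene group to C4, and C1 is the terminal methylene carbon of the allyl group. The phenyl group sits on the ring carbon beyond the oxygen-bearing one, and the isopropyl group on the nitrogen beyond the isobutyl-bearing carbon.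

How close are C1 and C2 in the transition structure, and how far has C1-C4 stretched there? The allyl double bond gives the reference, C1-C4 measuring 1.32 Å at the start of the path. The computed saddle point shows C1-C2 measuring 2.35 Å in the transition structure and C1-C4 measuring 1.34 Å in the transition state. Which lengths describe the closed ring? The computation shows C1-C2 at 1.51 Å at the product end and C1-C4 measuring 1.49 Å at the path's product end.

How high is the barrier, and where does the step end? For the energies, gas-phase electronic energy is meant, counted from the minimum at the start of the path. Behind both energies and geometries stands OrbMol v2, which is a neural network potential. The ring closure has a barrier of 7.6 kcal/mol. Its energy balance is a reaction energy of -37.0 kcal/mol, from one end of the path to the other. The path was traced from a single starting conformer. The potential approximates ωB97M-V in def2-TZVPD.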